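In `C[C:9](/[CH:6]=[CH:4]/c1ccc([N+](=O)[O-])cc1)=[N+:5]=[N-:7]>>C[C:9]1=[CH:6][C@H:4](c2ccc([N+](=O)[O-])cc2)[N:7]=[N:5]1`, C9 carries a methyl group and a diazo group, whose nitrogens are N5, bonded to C9, and the terminal N7. C9 is also bonded to C6, which carries one hydrogen and is double-bonded to C4. C4 bears one hydrogen and a nitrophenyl group.

As drawn, from left to right, this step is a 1,5-electrocyclisation of a vinyldiazo compound to a 3H-pyrazole.

The product holds a five-membered ring. C4-N7 is the new bond, and it closes that ring between the terminal nitrogen and the carbon that bears the aryl group. C4-C6 and N5-C9 drop to single bonds, and C6-C9 rises to a double bond. In the product, C4 has four single bonds: to hydrogen, to the nitrophenyl group, to C6 and to N7.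

The drawings leave several matters open. By bond order is meant the Wiberg bond order in the IAO basis, by charge the IAO charge. How long is the forming bond at the saddle point, and how far has it come? Where do the carbon-carbon bonds of the chain stand at that point? What is the state of the nitrogen-nitrogen bond, which is drawn double at both ends of the step? Does either of the two joining atoms change its charge on the way up?

The optimised geometry places C4-N7 at 2.27 Å at the transition state, with C4-N7 at 1.49 Å at the product end of the path for comparison. In the saddle-point structure the calculation finds a bond order of 0.37 for C4-N7 at the transition state, and C4-N7 stands at 33% of its change in bond order. Along the chain and between the nitrogens, the same structure shows a bond order of 1.50 for C6-C9, a bond order of 1.32 for C4-C6 and a bond order of 2.16 for N5-N7. For the carbon end of the new bond, the computed structures place -0.17 e on C4 at the reactant end of the path and -0.18 e on C4 at the transition state. For the nitrogen end, they place -0.11 e on N7 at the reactant end of the path and -0.08 e on N7 at the transition state. The saddle point is early, and the path runs in one stage.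

That leaves the energy of the step: how high is the climb, and where does the path end? The setting, unless another is named: electronic energy, B3LYP-D3(BJ)/def2-SVP, the gas phase, with a barrier measured from the minimum at the reactant end of the path. The calculation gives a barrier of 22.3 kcal/mol at B3LYP-D3(BJ)/def2-SVP in the gas phase, in electronic energy, above the minimum at the reactant end of the path. The computed step ends with a -1.0 kcal/mol reaction energy at B3LYP-D3(BJ)/def2-SVP in the gas phase, in electronic energy, between the minima at the two ends of the path. This step's reaction energy is better taken from ωB97M-V/def2-TZVP, which on the same geometries gives -12.0 kcal/mol.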